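`N#Cc1ccc([N:9]=[N+:8]=[N-:5])cc1.C[CH:2]=[CH2:7]>>C[C@H:2]1[N:5]=[N:8][N:9](c2ccc(C#N)cc2)[CH2:7]1`

`Cc1ccc([N:9]=[N+:8]=[N-:5])cc1.C[CH:2]=[CH2:7]>>Cc1ccc([N:9]2[N:8]=[N:5][C@@H:2](C)[CH2:7]2)cc1`

The two reactions drawn here belong to one class: read from left to right, each is a 1,3-dipolar cycloaddition of an azide to an alkene.

The single change between the two structures is one group on the aryl ring: a cyano group in the 4-cyanophenyl member, a methyl group in the 4-methylphenyl member. That group stands on the ring carbon opposite the carbon bonded to N9. N9 gains a bond, and the changed group is neither on N9 nor on the ring carbon next to it; it lies further off, three ring bonds from that carbon. Everything else in the drawings is common to both members, apart from the configuration drawn at C2 in the products, which is arbitrary, since each reaction gives both enantiomers. The aryl azide carries the chain N9, N8, N5, with N9 bonded to the ring, a formal positive charge on N8 and a formal negative charge on N5. The partner is propene, whose double bond C7-C2 joins the methylene end C7 to C2, the carbon bearing the methyl group. Two bonds form: N9-C7 and N5-C2. N9-N8 drops to a single bond, and so does C7-C2. The drawn products have no formal charges. Each is a five-membered triazoline ring of N9, N8, N5, C2 and C7, with a double bond between N8 and N5, the aryl group on N9 and the methyl group on C2.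

Either member's barrier starts from the separated molecules; each structure is the one optimised at B3LYP-D3(BJ)/def2-SVP, whatever the level of its energy; all barriers here are electronic energies in the gas phase; no lower barrier is named where the two lie within 1.0 kcal/mol. The barriers at B3LYP/def2-SVP are 18.9 kcal/mol for the 4-cyanophenyl member and 20.2 kcal/mol for the 4-methylphenyl member; the gap is 1.3 kcal/mol, and the lower barrier is the 4-cyanophenyl member's. The 4-cyanophenyl member comes to a barrier of 13.1 kcal/mol at B3LYP-D3(BJ)/def2-SVP, the 4-methylphenyl member to one of 14.1 kcal/mol: the two lie 1.0 kcal/mol apart, too close to call. The barriers move by -5.8 kcal/mol for the 4-cyanophenyl member and by -6.1 kcal/mol for the 4-methylphenyl member between B3LYP/def2-SVP and B3LYP-D3(BJ)/def2-SVP; the 4-methylphenyl member's barrier less the 4-cyanophenyl member's makes a gap of +1.3 kcal/mol before the change and of +1.0 kcal/mol after, a move of 0.3 kcal/mol. Over 490 counted pairs, made of 505 reactions of this class, a single barrier moves by a median of 7.5 kcal/mol, the gap of a pair by a median of 0.6 kcal/mol, signs left aside; eight of ten gaps stay within 1.3 kcal/mol; counted over the 267 pairs whose gap is called at B3LYP/def2-SVP: the same order at B3LYP-D3(BJ)/def2-SVP in 218, the other order in 1, too close to call in 48; the count takes in this pair too. When a further pair of the class is taken up, the gap at B3LYP/def2-SVP carries over to B3LYP-D3(BJ)/def2-SVP as it is, within 1.3 kcal/mol in eight cases of ten; a single barrier is another matter: its median move, 7.5 kcal/mol, is at least twice the gap's, 0.6 kcal/mol; these numbers are on the change of level alone, not on how true either level is. This pair's own move of the gap, 0.3 kcal/mol, lies within the 1.3 kcal/mol that covers eight cases of ten; the order of the two is called at B3LYP/def2-SVP and too close to call at B3LYP-D3(BJ)/def2-SVP.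

How often such an estimate holds was counted on some computed cases of the class; for further cases it may hold less often.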